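Two bonds carry all the work in `CCC(=O)C[CH2:7][N+:5]#[C-:4]>>CCC(=O)C[CH2:7][C:4]#[N:5]`: C7-C4 forms and C7-N5 breaks. Read left to right, that is a swap of ends on one small unit. The reactant `[C-:4]#[N+:5][CH2:7]CC(=O)CC` is an isocyanide: an open chain with a ketone in it, whose methylene carbon C7 is tied to the nitrogen N5, and N5 is tied to the terminal carbon C4 by a triple bond. As drawn, N5 carries the plus charge and C4 the minus charge. The product `CCC(=O)C[CH2:7][C:4]#[N:5]` is a nitrile built from the same atoms: C7 is bonded to C4, and N5 is the end atom of the cyano group, with no formal charge on either. Between N5 and C4 the drawing shows a triple bond on both sides of the arrow, so the same two-atom unit sits on C7 in both structures, joined through N5 on the left and through C4 on the right. Everything else stays as drawn. The ketone carbonyl stands one methylene away from C7, an ethyl group lies on its other side, and the swap touches no bond of either. Both structures are open chains, with no ring anywhere, and each counts six carbons, one nitrogen and one oxygen, so the two are isomers. A synthetic chemist reads this as an end-for-end flip of one group on a carbon chain: nothing comes in, nothing goes out, and the whole change happens at C7 and the two atoms of that unit. How high is the pass between these two isomers?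

No structure was relaxed in a solvent: each number there rests on single points at the gas-phase geometries and is set against the gas phase; energies are electronic, at B3LYP-D3(BJ)/def2-SVP, the barrier counted from the minimum at the reactant end of the path; 0.5 kcal/mol or less counts as about the same. For this swap at C7, the calculation gives a barrier of 43.7 kcal/mol in the gas phase. For acetonitrile, the conductor-like model raises the barrier by 0.8 kcal/mol; SMD raises it by 0.1 kcal/mol: the second counts as about the same as in the gas phase. For toluene, the conductor-like model raises the barrier by 0.4 kcal/mol; SMD leaves it unchanged to the tenth of a kcal/mol: both count as about the same as in the gas phase. In the conductor-like model the barrier comes out about the same in acetonitrile and in toluene: 0.4 kcal/mol apart. By charge is meant the IAO charge. The labelled atoms are C7, the chain methylene carbon, with N5 and C4, the nitrogen and the carbon of the two-atom unit; at them C7-C4 forms and C7-N5 breaks. At the transition state the labelled atoms bear about as much charge, signs aside, as at the reactant end of the path. Of every 100 steps computed alike whose labelled atoms bear about as much charge, signs aside, at the transition state, acetonitrile in the conductor-like model lowers the barrier in 48, leaves it about the same in 35 and raises it in 17: this step is one of the 17 with the higher barrier; in SMD acetonitrile leaves this step's barrier about the same.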